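Question: which bonds have to be made and broken in `CC(=O)[C:4]#[N+:2][O-:5].C[C:6](C(F)(F)F)=[O:3]>>CC(=O)[C:4]1=[N:2][O:5][C@@:6](C)(C(F)(F)F)[O:3]1`, what is the barrier of this step in two kinds of calculation, where does the step stand in its class, and what is to be allowed for on a next one?

As drawn, from left to right, this step is a 1,3-dipolar cycloaddition of a nitrile oxide to a carbonyl group.

Two bonds have to be made, C4-O3 and O5-C6, and no pair of bonded atoms comes apart outright: what gives way is bond order. The C4-N2 triple bond drops to a double bond, and the O3-C6 double bond drops to a single bond. N2-O5 is drawn as a single bond on both sides of the arrow.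

The nitrile oxide `CC(=O)[C:4]#[N+:2][O-:5]` holds the chain C4, N2, O5. C4 carries an acetyl group as its one substituent, N2 bears the formal positive charge and O5 the formal negative charge. The ketone `C[C:6](=[O:3])C(F)(F)F` is trifluoroacetone: C6 bears a methyl group and a trifluoromethyl group beside its double bond to O3.

Each end of the chain meets one end of the carbonyl group: C4 takes O3, and O5 takes C6. At the saddle point the reacting atoms form a ring of five atoms.

The product `CC(=O)[C:4]1=[N:2][O:5][C@@:6](C)(C(F)(F)F)[O:3]1` has one new ring, closed by C4-O3 and O5-C6, and N2 and O5 carry no formal charge in it. C4 now bears the acetyl group, N2 and O3. C6 now bears the methyl group, the trifluoromethyl group, O3 and O5, and is a stereocentre, drawn in one configuration.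

Barriers from the separated molecules, in electronic energy, in the gas phase, on geometries optimised at B3LYP-D3(BJ)/def2-SVP.

This step's barrier is 12.2 kcal/mol at B3LYP/def2-SVP and 6.2 kcal/mol at B3LYP-D3(BJ)/def2-SVP: it moves by -6.0 kcal/mol.

For that change the class's median is -5.4 kcal/mol over 42 steps computed alike; eight of ten lie between -6.5 kcal/mol and -4.8 kcal/mol; this step lies inside that span.

What to allow for on a next step of this class computed alike: 1.1 kcal/mol around the barrier at B3LYP/def2-SVP with the class's median added, as in eight of ten or more of these steps.

For this step too the sum came within the allowance: 6.8 kcal/mol, 0.6 kcal/mol from its barrier at B3LYP-D3(BJ)/def2-SVP; with nothing added the two barriers lie 6.0 kcal/mol apart; this step is one of the 42 steps counted.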